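`C[CH:7]=[C:8]=O.Clc1ccccc1[CH:2]=[O:6]`

As drawn, C7 carries a methyl group and a hydrogen, and C2 carries a hydrogen and a benzene ring with a chlorine on the ring carbon adjacent to the one bonded to C2: `C[CH:7]=[C:8]=O.Clc1ccccc1[CH:2]=[O:6]>>C[C@@H:7]1[C:8](=O)[O:6][C@@H:2]1c1ccccc1Cl`. The step drawn here, read from left to right, is a [2+2] cycloaddition of a ketene with a carbonyl compound to a beta-lactone.

The ketene `C[CH:7]=[C:8]=O` holds two adjoining double bonds, C7 to C8 and C8 to an oxygen that bears no label. C8 sits between these two double bonds and has no hydrogen and no carbon substituent beyond C7. The aldehyde `[O:6]=[CH:2]c1ccccc1Cl` brings one carbon-oxygen double bond, between C2 and O6, and O6 has no other neighbour. The reacting atoms therefore come in two pairs: C7 and C8 from the ketene, C2 and O6 from the aldehyde.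

Two bonds form between the molecules. C7-C2 forms between the methyl-bearing carbon of the ketene and the aldehyde carbon. C8-O6 forms between the central carbon of the ketene and the aldehyde oxygen. Within the molecules, C7-C8 drops to a single bond and C2-O6 drops to a single bond. The double bond from C8 to the unlabelled oxygen is drawn on both sides of the arrow, and the chlorine-bearing ring stays attached to C2.

The product `C[C@@H:7]1[C:8](=O)[O:6][C@@H:2]1c1ccccc1Cl` is new in its four-membered ring, which runs through C7, C8, O6 and C2. In that ring C8 bears the carbonyl oxygen, C7 bears the methyl group and a hydrogen, and C2 bears the chlorophenyl group and a hydrogen. C7 and C2 are both drawn as stereocentres.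

Counted from the separated molecules: electronic energies, gas phase, geometries from B3LYP-D3(BJ)/def2-SVP throughout. 17.1 kcal/mol at B3LYP-D3(BJ)/def2-SVP, 22.1 kcal/mol at ωB97M-V/def2-TZVP: this step's barrier moves by +5.0 kcal/mol between the two. Its class, 357 steps computed alike, has a median of +4.8 kcal/mol for that change, with eight of ten from +3.5 kcal/mol to +6.6 kcal/mol: this step lies inside that span. The barrier at B3LYP-D3(BJ)/def2-SVP with the class's median added came within 1.8 kcal/mol of the barrier at ωB97M-V/def2-TZVP in eight of ten or more of these steps: allow for as much on a next step of the class. On this step itself 17.1 kcal/mol with the median added gives 21.9 kcal/mol, 0.2 kcal/mol from the 22.1 kcal/mol at ωB97M-V/def2-TZVP: within that allowance.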